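`C=C(C)[CH:7](N)[NH2:6].N=[C:9]=[NH:1]`

Start with what has to happen to the bonds: C9-H7 forms, N1-H6 forms, C7-H7 breaks and H6-N6 breaks. In `C=C(C)[CH:7](N)[NH2:6]`, C7 carries H7, N6, a second amino group and an alkene carbon. Two hydrogens leave this molecule, and both land on `N=[C:9]=[NH:1]`: H7 goes from C7 to C9, and H6 goes from N6 to N1. C7-N6 rises to a double bond, and C9-N1 drops to a single bond. So `C=C(C)[CH:7](N)[NH2:6]` becomes `[H]/[N:6]=[C:7](\N)C(=C)C`, and `N=[C:9]=[NH:1]` becomes `[H]/N=[CH:9]/[NH2:1]`. The alkene and the second amino group stay as drawn. At the saddle point the reacting atoms form a ring of six atoms: C7, H7, C9, N1, H6 and N6.

The saddle point and the minima on both sides were optimised at B3LYP-D3(BJ)/def2-SVP. Every other level here is a single point on those geometries. A synthetic chemist likes one figure for a barrier, but each figure in this account carries the name of its level, and I read it with that name attached. How high is the barrier at each level? What does each level give for the whole reaction? How far does each barrier sit from the one at the geometry's own level?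

What follows is electronic energy at B3LYP-D3(BJ)/def2-SVP in the gas phase wherever nothing else is named, with each barrier counted from the separated molecules. The calculation places the step at a 27.1 kcal/mol barrier in electronic energy above the separated molecules at B3LYP-D3(BJ)/def2-SVP in the gas phase. For the whole reaction it gives a reaction energy of -14.1 kcal/mol in electronic energy between the separate, relaxed molecules of the two sides at B3LYP-D3(BJ)/def2-SVP in the gas phase.

Now take the same structures to a second level, which keeps the basis set. What does the barrier come to there? This single point gives a 32.6 kcal/mol barrier in electronic energy above the separated molecules at B3LYP/def2-SVP//B3LYP-D3(BJ)/def2-SVP in the gas phase. Its figure for the whole reaction is a reaction energy of -14.6 kcal/mol in electronic energy between the separate, relaxed molecules of the two sides at B3LYP/def2-SVP//B3LYP-D3(BJ)/def2-SVP in the gas phase. How far is that barrier from the one at the geometry's own level? In electronic energy in the gas phase, the change from B3LYP-D3(BJ)/def2-SVP to B3LYP/def2-SVP//B3LYP-D3(BJ)/def2-SVP raises the barrier, counted from the separated molecules, by 5.5 kcal/mol.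

The last level has another functional and another basis set. On the same structures, the step comes out with a 38.8 kcal/mol barrier in electronic energy above the separated molecules at ωB97M-V/def2-TZVP//B3LYP-D3(BJ)/def2-SVP in the gas phase. For the whole reaction, this single point gives a reaction energy of -12.8 kcal/mol in electronic energy between the separate, relaxed molecules of the two sides at ωB97M-V/def2-TZVP//B3LYP-D3(BJ)/def2-SVP in the gas phase. And the distance from the geometry's own level? In electronic energy in the gas phase, the change from B3LYP-D3(BJ)/def2-SVP to ωB97M-V/def2-TZVP//B3LYP-D3(BJ)/def2-SVP raises the barrier, counted from the separated molecules, by 11.7 kcal/mol.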